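`O[C:5](O)=[CH:3][N:6]=[CH2:9]`

Four atoms carry every change in this step: C5, C3, N6 and C9, and at the saddle point they form a ring of four atoms. What has to be known about them before any energy is worth asking for? The reactant `O[C:5](O)=[CH:3][N:6]=[CH2:9]` is an open chain. C5 bears two hydroxyl groups and is doubly bonded to C3; C3 is singly bonded to N6; N6 is doubly bonded to the methylene end C9. The product `O[C:5]1(O)[CH2:9][N:6]=[CH:3]1` has the two chain ends joined. C5-C9 forms. C5-C3 drops to a single bond. C3-N6 rises to a double bond. C9-N6 drops to a single bond. Both hydroxyl groups stay on C5 throughout, and every hydrogen keeps its place.

The drawing tells which bonds change; it is silent on the cost. How high is the saddle point above the open chain? A number answers that only once its conventions are fixed, and here the level is B3LYP-D3(BJ)/def2-SVP in the gas phase and the energies are given in electronic energy, unless something else is named; a barrier is counted from the minimum at the reactant end of the path. The saddle point and the minima on both sides were optimised there, and every other level is a single point on those structures. The next thing to ask is what each level makes of this closure. In the calculation, with the saddle point and the minima on both sides kept as optimised at B3LYP-D3(BJ)/def2-SVP, the barrier in electronic energy above the minimum at the reactant end of the path in the gas phase comes to 43.3 kcal/mol at B3LYP-D3(BJ)/def2-SVP, 43.1 kcal/mol at M06-2X/def2-TZVP and 40.8 kcal/mol at ωB97M-V/def2-TZVP.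

A barrier says nothing about where the path ends. How does the closed ring stand against the open chain? At the geometry's own level the calculation finds a 13.9 kcal/mol reaction energy in electronic energy between the minima at the two ends of the path at B3LYP-D3(BJ)/def2-SVP in the gas phase. The second level has a 7.7 kcal/mol reaction energy in electronic energy between the minima at the two ends of the path at M06-2X/def2-TZVP//B3LYP-D3(BJ)/def2-SVP in the gas phase. The third comes out with a 5.0 kcal/mol reaction energy in electronic energy between the minima at the two ends of the path at ωB97M-V/def2-TZVP//B3LYP-D3(BJ)/def2-SVP in the gas phase.

What remains is the distance of each single-point barrier from the one at the geometry's own level. Taking the levels in the same order, in electronic energy in the gas phase, the change from B3LYP-D3(BJ)/def2-SVP to M06-2X/def2-TZVP//B3LYP-D3(BJ)/def2-SVP moves the barrier, counted from the minimum at the reactant end of the path, by 0.2 kcal/mol, which counts as about the same. For the other one, in electronic energy in the gas phase, the change from B3LYP-D3(BJ)/def2-SVP to ωB97M-V/def2-TZVP//B3LYP-D3(BJ)/def2-SVP lowers the barrier, counted from the minimum at the reactant end of the path, by 2.5 kcal/mol.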